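Notes to self, so I can find my way back into this one. Start with the drawing: `C[C:9]1=[N+:2]([O-:6])CCC1.C/[CH:5]=[CH:3]/C=O>>C[C@:9]12CCC[N:2]1[O:6][C@H:5](C)[C@H:3]2C=O`. On the first partner, C9 carries a methyl group and sits in a five-membered ring, double-bonded to N2. N2 carries O6, with a formal plus charge on N2 and a formal minus charge on O6. On the second partner, C5 carries a methyl group and C3 carries the formyl group, and a double bond joins C3 and C5.

Reading across the arrow, two bonds form: C9-C3 and O6-C5. C9-N2 drops to a single bond, and so does C3-C5. In the product, C9, N2, O6, C5 and C3 stand in one ring.

The step drawn here, read from left to right, is a 1,3-dipolar cycloaddition of a nitrone to an alkene.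

The saddle point and the minima on both sides were optimised at B3LYP-D3(BJ)/def2-SVP, and each other level here is a single point on those geometries. The saddle point is endo, with the formyl group's C=O s-trans to the reacting C3-C5 double bond. Two questions to keep open: how high is the barrier for these partners, and how far does that number differ from level to level?

For the energies: unless something else is named, barriers are counted from the separated molecules and given in electronic energy, in the gas phase, at B3LYP-D3(BJ)/def2-SVP. The step has a 2.1 kcal/mol barrier above the separated molecules, in electronic energy at B3LYP-D3(BJ)/def2-SVP in the gas phase. Leaving out the dispersion term gives a 12.7 kcal/mol barrier above the separated molecules, in electronic energy at B3LYP/def2-SVP//B3LYP-D3(BJ)/def2-SVP in the gas phase. Keeping that term and changing the basis set gives a 2.3 kcal/mol barrier above the separated molecules, in electronic energy at B3LYP-D3(BJ)/6-31G(d)//B3LYP-D3(BJ)/def2-SVP in the gas phase. A second functional comes with two basis sets of its own. One of them brings a 6.4 kcal/mol barrier above the separated molecules, in electronic energy at ωB97X-D/6-311+G(d,p)//B3LYP-D3(BJ)/def2-SVP in the gas phase. The other yields an 8.5 kcal/mol barrier above the separated molecules, in electronic energy at ωB97X-D/def2-TZVP//B3LYP-D3(BJ)/def2-SVP in the gas phase.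

Now the reaction energies, in the same order. The starting entry is a reaction energy of -20.5 kcal/mol between the separate, relaxed molecules of the two sides, in electronic energy at B3LYP-D3(BJ)/def2-SVP in the gas phase. Leaving out the dispersion term gives a reaction energy of -10.2 kcal/mol between the separate, relaxed molecules of the two sides, in electronic energy at B3LYP/def2-SVP//B3LYP-D3(BJ)/def2-SVP in the gas phase. The change of basis set gives a reaction energy of -21.3 kcal/mol between the separate, relaxed molecules of the two sides, in electronic energy at B3LYP-D3(BJ)/6-31G(d)//B3LYP-D3(BJ)/def2-SVP in the gas phase. The second functional brings a reaction energy of -22.9 kcal/mol between the separate, relaxed molecules of the two sides, in electronic energy at ωB97X-D/6-311+G(d,p)//B3LYP-D3(BJ)/def2-SVP in the gas phase. With its other basis set comes a reaction energy of -21.1 kcal/mol between the separate, relaxed molecules of the two sides, in electronic energy at ωB97X-D/def2-TZVP//B3LYP-D3(BJ)/def2-SVP in the gas phase.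

Back to the barrier, this time as shifts against the geometry's own level. Start with the dispersion term: at B3LYP-D3(BJ)/def2-SVP, in electronic energy, the D3(BJ) dispersion term lowers the barrier, counted from the separated molecules, by 10.6 kcal/mol. Next, the change of basis set: going from B3LYP-D3(BJ)/def2-SVP to B3LYP-D3(BJ)/6-31G(d)//B3LYP-D3(BJ)/def2-SVP, in electronic energy in the gas phase, moves the barrier, counted from the separated molecules, by 0.2 kcal/mol: the two values count as about the same. For the second functional, going from B3LYP-D3(BJ)/def2-SVP to ωB97X-D/6-311+G(d,p)//B3LYP-D3(BJ)/def2-SVP, in electronic energy in the gas phase, raises the barrier, counted from the separated molecules, by 4.3 kcal/mol. Its other basis set completes the notes: going from B3LYP-D3(BJ)/def2-SVP to ωB97X-D/def2-TZVP//B3LYP-D3(BJ)/def2-SVP, in electronic energy in the gas phase, raises the barrier, counted from the separated molecules, by 6.4 kcal/mol.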